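Which bonds change when this ketene meets this alkyne, and what margin do I keep on its barrier?

Start from the drawing and the groups at its reacting atoms: `Fc1ccccc1[C:4]([CH:10]=[C:3]=[O:5])=[O:6].C[C:9]#[CH:7]>>C[c:9]1[o:6][c:4](-c2ccccc2F)[cH:10][c:3](=[O:5])[cH:7]1`. The step drawn here, read from left to right, is a [4+2] cycloaddition of an alpha-oxoketene with an alkyne to a 4H-pyran-4-one.

The left-hand molecule holds a ketene unit, in which C3 is double-bonded to both O5 and C10. C10 bears one hydrogen and is joined to C4, a ketone carbon with O6 as its oxygen. C4 also carries a phenyl ring, with a fluorine ortho to the point of attachment. The other molecule is propyne: C9 carries the methyl group, and C7, the other end of the triple bond, carries one hydrogen.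

Two bonds form between the molecules: O6-C9, which joins the ketone oxygen to the methyl-bearing alkyne carbon, and C3-C7, which joins the central ketene carbon to the hydrogen-bearing alkyne carbon. O6-C4 drops to a single bond, C10-C3 drops to a single bond as well, and C4-C10 rises to a double bond. C9-C7, a triple bond in the alkyne, is a double bond in the product. O6 now links C4 and C9 in a six-membered ring, and C3 stands in that ring between C10 and C7, with O5 as its carbonyl oxygen.

All barriers rest on electronic energies from B3LYP-D3(BJ)/def2-SVP; the geometries are those optimised in the gas phase, and a solvent model enters by single-point energies on them; each barrier stands above the separated molecules. This step's barrier stands at 13.1 kcal/mol in the gas phase and at 14.0 kcal/mol in a conductor-like polarizable continuum model of toluene: a change of +0.9 kcal/mol. Looking at all 277 counted steps of this class, the same change of medium shifts the barrier by +1.4 kcal/mol in the median, and by +0.8 kcal/mol to +1.8 kcal/mol in eight of ten; this step belongs to those counted and lies within that span. Where a further step of this class comes in, the barrier in the conductor-like model of toluene is estimated as the one in the gas phase plus 1.4 kcal/mol, in most cases within 0.6 kcal/mol, the farthest that the span runs from its median; what the margin covers is the shift's spread among the counted steps, not a model's error. On the present step 13.1 kcal/mol plus 1.4 kcal/mol comes out at 14.5 kcal/mol; the calculation in the conductor-like model of toluene gives 14.0 kcal/mol; the gap, 0.5 kcal/mol, lies inside the margin; the barrier in the gas phase, left as it is, lies 0.9 kcal/mol from the value computed in the conductor-like model of toluene.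

How often such an estimate holds was counted on some computed cases of the class; for further cases it may hold less often.

With the geometries unchanged, a better level, ωB97M-V/def2-TZVP, gives this step a gas-phase barrier of 20.6 kcal/mol.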